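`C1COC([c:1]2[n:9][n:3][cH:4][n:8][n:7]2)O1.[CH:6]#[CH:11]`

The one change between the two reactions is the group on C11 of the alkyne: hydrogen in `C#C`, methyl in `C#CC`. The partner is the same in both, `[cH:4]1[n:3][n:9][c:1](C2OCCO2)[n:7][n:8]1`, a six-membered ring of four nitrogens and two carbons, with C4 carrying hydrogen and C1, across the ring from C4, carrying a five-membered ring with two oxygens. The hydrogen member is drawn as `C1COC([c:1]2[n:9][n:3][cH:4][n:8][n:7]2)O1.[CH:6]#[CH:11]>>C1COC([C@:1]23[N:9]=[N:3][C@H:4]([N:8]=[N:7]2)[CH:6]=[CH:11]3)O1` and the methyl member as `C1COC([c:1]2[n:9][n:3][cH:4][n:8][n:7]2)O1.C[C:11]#[CH:6]>>C[C:11]1=[CH:6][C@@H:4]2[N:3]=[N:9][C@@:1]1(C1OCCO1)[N:7]=[N:8]2`. Two bonds form, C4-C6 and C1-C11. The ring bonds C4-N3, C4-N8, N7-C1 and N9-C1 drop to single bonds, N3-N9 and N8-N7 rise to double bonds, and C6-C11 stands as a double bond in the product. C1 and C4 become bridgeheads, joined by three two-atom bridges: N9 and N3, N7 and N8, C11 and C6. The varied group thus stands directly on an atom that gains a bond, and the new partner of that atom is the ring carbon bearing the five-membered ring. C6 carries hydrogen in both members.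

Two questions are open. How high is the barrier with the methyl group on C11, set beside the barrier with hydrogen there? And what does each forming bond look like at the transition state? Unless the sentence names something else, read every energy as electronic energy at ωB97M-V/def2-TZVP on geometries from B3LYP-D3(BJ)/def2-SVP in the gas phase and every barrier as measured from the separated molecules. In the calculation, going from the hydrogen member to the methyl member raises the barrier in electronic energy above the separated molecules at ωB97M-V/def2-TZVP//B3LYP-D3(BJ)/def2-SVP in the gas phase by 2.3 kcal/mol, from 15.4 kcal/mol to 17.7 kcal/mol.

The bond at the site of the change is C1-C11: how long is it in each member? C1-C11 at the transition state of the hydrogen member, 2.19 Å, is shorter than that bond at the transition state of the methyl member, 2.38 Å. The question then moves to the other end of the alkyne, where C6 meets C4. C4-C6 at the transition state of the hydrogen member, 2.15 Å, is longer than that bond at the transition state of the methyl member, 2.05 Å. Within one transition state, C4-C6 at the transition state of the hydrogen member, 2.15 Å, is shorter than C1-C11, 2.19 Å, and C4-C6 at the transition state of the methyl member, 2.05 Å, is shorter than C1-C11, 2.38 Å.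

Beside the distances stands a second measure. By bond order is meant the Wiberg bond order in the IAO basis, at B3LYP-D3(BJ)/def2-SVP. How far have the forming bonds come? C4-C6 and C1-C11 are about equally far along at the transition state of the hydrogen member. Across the pair, the mean share of their change in bond order that the two forming bonds have made at the transition state of the hydrogen member, 31%, and that at the transition state of the methyl member, 31%, are about the same. How evenly do the two bonds change? The synchronicity at the transition state of the hydrogen member, 0.96, is larger than that at the transition state of the methyl member, 0.80. Along the path, the transition state is early in both members. Where does the step end? In the calculation, the reaction energy in electronic energy between the separate, relaxed molecules of the two sides at ωB97M-V/def2-TZVP//B3LYP-D3(BJ)/def2-SVP in the gas phase for the methyl member, -40.5 kcal/mol, is higher than that for the hydrogen member, -42.7 kcal/mol. What do the barriers look like with the method used for the geometries? As computed, the barrier in electronic energy above the separated molecules at B3LYP-D3(BJ)/def2-SVP in the gas phase for the hydrogen member, 10.7 kcal/mol, is lower than that for the methyl member, 12.4 kcal/mol.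

Does the C4-C6 distance at the transition state go along with the barrier in this pair?

In this pair the lower barrier in electronic energy above the separated molecules at ωB97M-V/def2-TZVP//B3LYP-D3(BJ)/def2-SVP in the gas phase goes with the longer C4-C6 distance at the transition state.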